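How does this step run: `CC(C)/[CH:8]=[N+:5]1\CCC(=O)[N-:7]1.[CH2:4]=[O:2]>>CC(C)[C@@H:8]1[N:5]2CCC(=O)[N:7]2[O:2][CH2:4]1`?

Start with the bonds. C8-C4 forms and N7-O2 forms, while C8-N5 drops to a single bond and C4-O2 drops to a single bond. As drawn, from left to right, this step is a 1,3-dipolar cycloaddition of an azomethine imine to a carbonyl group. This way round is one of two ways in which these two partners could add; calculation alone does not settle which way such partners take in an experiment. Partner A is `CC(C)/[CH:8]=[N+:5]1\CCC(=O)[N-:7]1`, which bears N5, N7 and C8, and partner B is `[CH2:4]=[O:2]`, which bears O2 and C4.

Each new bond joins an end of partner A to an end of partner B: C8 meets C4, and N7 meets O2. Now look at what surrounds those atoms. The ring of partner A has five members. N5 and N7 are neighbours in that ring, N5 with the formal positive charge and N7 with the formal negative charge. A carbonyl group stands next to N7, and an isopropyl group sits on C8. C4 bears two hydrogens and nothing else.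

That leaves two open questions. Do the new bonds grow at one pace, or does one run ahead? And which partner hands over electrons as they form?

Take the geometry. The saddle point shows 1.79 Å for C8-C4 and 2.20 Å for N7-O2 at the transition state. For scale, the new ring has C8-C4 at 1.56 Å at the product end of the path and N7-O2 at 1.56 Å. To follow the bonds themselves, a word on the scale: charges are IAO charges and bond orders are Wiberg bond orders in the IAO basis, at B3LYP-D3(BJ)/def2-SVP. C8-C4 stands at 68% of its change in bond order at the transition state, and N7-O2 stands at 34% of its change in bond order. On average the two forming bonds stand at 51% of their change in bond order, and the saddle point is central. Along the path N7-O2 lags behind C8-C4, and the path has a single stage.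

Now the electrons. Partner A has given up 0.31 e of charge at the transition state, and partner B has taken up 0.31 e of charge at the transition state. At the nitrogen end, compare N7 with a charge of -0.37 e at the reactant end of the path with N7 with a charge of -0.17 e at the transition state.

What does it cost to bend each partner into shape? For the energies, unless something else is named, an energy here is an electronic energy at B3LYP-D3(BJ)/def2-TZVP on geometries from B3LYP-D3(BJ)/def2-SVP in the gas phase and a barrier is counted from the complex of the two partners. The electronic distortion energy of partner B at B3LYP-D3(BJ)/def2-SVP in the gas phase, 18.2 kcal/mol, is smaller than that of partner A, 23.8 kcal/mol. Against that stands an electronic interaction energy of -30.9 kcal/mol between the two distorted partners at the transition state at B3LYP-D3(BJ)/def2-SVP in the gas phase. The 23.8 kcal/mol of electronic energy to distort partner A, the 18.2 kcal/mol of electronic energy to distort partner B and the electronic interaction energy of -30.9 kcal/mol between them add up to the barrier of 11.1 kcal/mol in electronic energy above the separated molecules at B3LYP-D3(BJ)/def2-SVP in the gas phase.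

Finally, how high is the barrier from the complex, and where does the step end? The calculation gives a barrier that comes to 23.8 kcal/mol above the complex of the two partners, in electronic energy at B3LYP-D3(BJ)/def2-TZVP//B3LYP-D3(BJ)/def2-SVP in the gas phase. The computed path closes with a 21.2 kcal/mol reaction energy between the minima at the two ends of the path, in electronic energy at B3LYP-D3(BJ)/def2-TZVP//B3LYP-D3(BJ)/def2-SVP in the gas phase. This step's reaction energy is better taken from ωB97M-V/def2-TZVP, which on the same geometries gives +11.4 kcal/mol.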